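The groups on the reacting atoms can be read off the drawing: `C/C(OC(C)C)=[C:6]1\[CH2:7][C:4](=O)[O:3]1>>CC(OC(C)C)=[C:6]=[CH2:7].O=[C:4]=[O:3]`. The step drawn here, read from left to right, is a loss of carbon dioxide from a 4-alkylidene beta-lactone to an allene. The reactant holds a four-membered lactone ring. C4 is the carbonyl carbon of that ring: it carries a doubly bonded oxygen and is joined to the ring oxygen O3 and to the methylene carbon C7. C7 bears two hydrogens and links C4 to C6. C6 is bonded to O3 and has a double bond to a carbon outside the ring, and that carbon bears a methyl group and an isopropoxy group. Two bonds break, C7-C4 and O3-C6, and the ring opens at both. C7-C6 rises to a double bond. In the allene, C6 is the central carbon, C7 is the methylene end, and the carbon with the methyl and isopropoxy groups is the other end. C4-O3 also rises to a double bond, and C4, O3 and the carbonyl oxygen make up the carbon dioxide. Each barrier stands above the reactant at its lowest located minimum; the level is B3LYP-D3(BJ)/def2-SVP throughout, and the kind of energy is electronic; a solvent model enters by single points alone, on the geometries optimised in the gas phase. This step's barrier stands at 47.0 kcal/mol in the gas phase and at 45.4 kcal/mol in a conductor-like polarizable continuum model of acetonitrile, a shift of -1.6 kcal/mol with the change of medium. Taking the 62 counted steps of the class together, the same change of medium shifts the barrier by -2.1 kcal/mol in the median, and by -3.6 kcal/mol to -0.7 kcal/mol in eight of ten; this step, itself counted, lies within that span. As for a further step of this class, take 2.1 kcal/mol off its barrier in the gas phase to estimate the one in the conductor-like model of acetonitrile, the margin being 1.5 kcal/mol (so far does the span reach from its median); no error of a continuum model is in that margin, only the spread of the shift; more than half of the median shift is margin here (1.5 kcal/mol of 2.1 kcal/mol): the direction carries to a further step, the size much less so. This step's barrier by the rule is 47.0 kcal/mol less 2.1 kcal/mol, which is 44.9 kcal/mol, while the conductor-like model of acetonitrile gives 45.4 kcal/mol, a distance of 0.5 kcal/mol, inside the margin; the barrier in the gas phase, left as it is, lies 1.6 kcal/mol from the value computed in the conductor-like model of acetonitrile.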